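How high is the barrier of this step, and how far does that number depend on the calculation: `C[N+:2](=[CH2:1])[N-:4]C(=O)C(F)(F)F.CO[C:7](C)=[CH2:8]>>CO[C@@:7]1(C)[CH2:1][N:2](C)[N:4](C(=O)C(F)(F)F)[CH2:8]1`?

Two bonds have to be made: C1-C7 forms and N4-C8 forms, while C1-N2 drops to a single bond and C7-C8 drops to a single bond. The step drawn here, read from left to right, is a 1,3-dipolar cycloaddition of an azomethine imine to an alkene.

Let us take the two partners in turn. The azomethine imine, `C[N+:2](=[CH2:1])[N-:4]C(=O)C(F)(F)F`, offers a chain of three atoms. C1 is a methylene end, doubly bonded to N2. N2 carries the formal positive charge and a methyl group. N4, singly bonded to N2, carries the formal negative charge and a trifluoroacetyl group, whose carbonyl carbon bears a trifluoromethyl group.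

The alkene, `CO[C:7](C)=[CH2:8]`, has its double bond between C7 and C8. C7 bears a methoxy group and a methyl group, and C8 is a methylene end. As drawn, the substituted carbon C7 is the one that meets C1, and C8 meets N4.

The product, `CO[C@@:7]1(C)[CH2:1][N:2](C)[N:4](C(=O)C(F)(F)F)[CH2:8]1`, is a neutral molecule with a new five-membered ring made of C1, N2, N4, C8 and C7. C1 and C8 are now ring methylene groups, N2 and N4 are neutral ring nitrogens, and C7 is a stereocentre with four single bonds. The transition state of this step has the exo shape. Endo and exo go by the alkene's methyl group here, and not by its ether group.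

The geometries come from B3LYP-D3(BJ)/def2-SVP; the barriers, electronic energies in the gas phase, count from the separated molecules. Between B3LYP-D3(BJ)/def2-SVP and B3LYP-D3(BJ)/def2-TZVP this step's barrier moves by +5.6 kcal/mol: from 13.2 kcal/mol to 18.8 kcal/mol. The 97 steps of its class computed alike show +4.2 kcal/mol in the median for that change, eight of ten between +3.5 kcal/mol and +5.0 kcal/mol: this step lies over the upper end of that span. For a next step computed alike expect the barrier at B3LYP-D3(BJ)/def2-TZVP within 0.8 kcal/mol of its barrier at B3LYP-D3(BJ)/def2-SVP plus the class's median: it held in eight of ten or more of these steps. This step's own barriers, 13.2 kcal/mol at B3LYP-D3(BJ)/def2-SVP and 18.8 kcal/mol at B3LYP-D3(BJ)/def2-TZVP, differ by 5.6 kcal/mol; the sum with the median, 17.4 kcal/mol, is 1.4 kcal/mol off, outside the allowance. This step does not belong to the 97 steps counted.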